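The forecaster could see the structures and which bonds change. It could see no number of the calculation. The reaction as drawn runs `C[C:5]1=[C:8](c2cccc([N+](=O)[O-])c2)[CH2:4][C:3](=O)[O:9][CH2:6]1>>C[C:5]([C:8](c1cccc([N+](=O)[O-])c1)=[CH2:4])=[CH2:6].O=[C:3]=[O:9]`.

As drawn, from left to right, this step is a retro-hetero-Diels-Alder loss of carbon dioxide from a 3,6-dihydro-2-pyranone to a diene.

What do the structures themselves say? The ring of the reactant has six atoms, one of them oxygen. Within that ring, C3 is a carbonyl carbon bonded to O9 and to C4, O9 is bonded to C6, and C5 and C8 share the double bond. C4 and C6 are the two methylene carbons. C5 carries a methyl group and C8 a nitrophenyl group. C4-C3 and C6-O9 break, and C3 leaves with O9 and the carbonyl oxygen as carbon dioxide. C4-C8 rises to a double bond, C5-C6 rises to a double bond, O9-C3 rises to a double bond, and C8-C5 drops to a single bond. The drawing leaves three matters open: the height of the path, the lengths of the two breaking bonds at the transition state, and the look of that transition state.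

What would someone expect from the drawing alone? The forecaster reasoned that two ordinary single bonds would have to break. It reasoned that a pericyclic six-electron transition state would repay that cost only in part. From this it expected a barrier in the range of thermal extrusions.

The bond lengths were the next matter for the forecaster. It reasoned that the nitrophenyl group would help C4 carry negative charge, and that this should pull the cleavage of C4-C3 along. It expected the polar bond C6-O9 to be stretched less in absolute terms than C4-C3.

The look of the transition state came last. The forecaster pictured both bonds on their way to breaking. It pictured a diene not yet planar and a carbon dioxide unit still bent. It concluded that the transition state would be central.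

How high is the path in the calculation? Energies are given in electronic energy at ωB97M-V/def2-TZVP//B3LYP-D3(BJ)/def2-SVP in the gas phase, unless something else is named, and a barrier is counted from the minimum at the reactant end of the path. Across the whole step the calculation gives a reaction energy of 0.0 kcal/mol in electronic energy between the minima at the two ends of the path at ωB97M-V/def2-TZVP//B3LYP-D3(BJ)/def2-SVP in the gas phase. On the way the path crosses a barrier in electronic energy above the minimum at the reactant end of the path at ωB97M-V/def2-TZVP//B3LYP-D3(BJ)/def2-SVP in the gas phase that comes to 44.5 kcal/mol. The blind forecast of 36.0 kcal/mol for the barrier in electronic energy above the minimum at the reactant end of the path at ωB97M-V/def2-TZVP//B3LYP-D3(BJ)/def2-SVP in the gas phase lies 8.5 kcal/mol under the calculated value.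

What length does C4-C3 reach? The computed path has a C4-C3 distance of 1.52 Å at the reactant end of the path and a C4-C3 distance of 1.72 Å at the transition state. The forecast of 2.25 Å for C4-C3 is 0.53 Å longer than the calculated value.

And C6-O9? The optimised structures show a C6-O9 distance of 1.43 Å at the reactant end of the path and a C6-O9 distance of 2.24 Å at the transition state. The forecast of 2.02 Å for C6-O9 is 0.22 Å shorter than the calculated value.

Next comes the look of the transition state. Charges are IAO charges and bond orders are Wiberg bond orders in the IAO basis, at B3LYP-D3(BJ)/def2-SVP. The two bonds that break stand at a C4-C3 bond order of 0.66 at the transition state and a C6-O9 bond order of 0.26. Around the ring the calculation finds a C4-C8 bond order of 1.23, a C5-C6 bond order of 1.50 and a C8-C5 bond order of 1.33. Inside the leaving unit stands an O9-C3 bond order of 1.51. C4-C3 stands at 32% of its change in bond order, and C6-O9 stands at 72% of its change in bond order. The two breaking bonds have made 52% of their change in bond order on average. At the transition state, C6-O9 is further along than C4-C3. The path has a single stage. The blind forecast that the transition state would be central holds: this is a central transition state.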